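An acetyl group and a silyl group bearing an aryl ring meet in the reactant, as the labelled reaction shows: `C[C:8](=[O:5])[SiH2:9]c1ccc([N+](=O)[O-])cc1>>C[C:8][O:5][SiH2:9]c1ccc([N+](=O)[O-])cc1`. The step drawn here, read from left to right, is a 1,2-shift of silicon from carbon to oxygen in an acylsilane. In the reactant, C8 is the carbonyl carbon of the acetyl group. It carries a methyl group, the doubly bonded O5 and Si9. O5 is a terminal oxygen with C8 as its one neighbour. Si9 stands directly on C8 and also carries two hydrogen atoms and the aryl ring. That ring is a benzene ring of six carbon atoms, bonded to Si9 through one ring carbon, with a nitro group at the para position. The nitro group is drawn with formal charges, a positive nitrogen and one negative oxygen, and the molecule as a whole is neutral. Si9 and O5 share no bond in the reactant; both are attached to C8, and each is one bond away from it. The methyl group on C8, the two hydrogen atoms on Si9 and the whole aryl ring are drawn unchanged on both sides of the arrow, and the changes are confined to C8, O5 and Si9. The Si9-C8 bond breaks, the Si9-O5 bond forms in the same step, and C8-O5 drops to a single bond. In the product O5 bridges C8 and Si9, and C8 is drawn with two bonds, to the methyl carbon and to O5, and no hydrogen: a carbene carbon. Gas phase, electronic energies, barriers from the reactant at its lowest located minimum; the geometries come from B3LYP-D3(BJ)/def2-SVP. The barrier of this step: 34.8 kcal/mol at B3LYP-D3(BJ)/def2-SVP; 31.0 kcal/mol at B3LYP-D3(BJ)/def2-TZVP; the move, -3.8 kcal/mol. That move has a median of -3.6 kcal/mol in its class (41 steps computed alike) and runs from -3.9 kcal/mol to -3.2 kcal/mol in eight of ten: this step lies inside that span. A next step of this class computed alike: its barrier at B3LYP-D3(BJ)/def2-SVP plus the class's median, give or take 0.4 kcal/mol, is what to expect at B3LYP-D3(BJ)/def2-TZVP: it held in eight of ten or more of these steps. On this step itself 34.8 kcal/mol with the median added gives 31.2 kcal/mol, 0.2 kcal/mol from the 31.0 kcal/mol at B3LYP-D3(BJ)/def2-TZVP: within that allowance; with nothing added the two barriers lie 3.8 kcal/mol apart; this step is itself among the 41 steps counted.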